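For the step `Clc1ccc(-n2[cH:3][c:7](c(C(=O)n3nc(cc3C(F)(F)F)-c3ccco3)n2)[O:8][CH2:1][CH:4]=[CH2:6])cc1>>C(F)(F)(F)c1cc(-c2occc2)nn1C(=O)C1=NN([C@@H:3]([C:7]1=[O:8])[CH2:6][CH:4]=[CH2:1])c1ccc(Cl)cc1`, how large is the barrier, and how far apart do C6 and C3 stand at the saddle point?

This is the Claisen rearrangement of an allyl aryl ether. The reactant holds a five-membered ring with two adjacent nitrogens. One of these nitrogens carries a chlorophenyl group. The other is bonded to a ring carbon that bears a carbonyl group, and that carbonyl links through nitrogen to a second five-membered ring with furyl and trifluoromethyl groups. In the first ring, C3 bears one hydrogen and stands next to the nitrogen with the chlorophenyl group. Its ring neighbour C7 bears O8, and O8 carries the chain C1, C4, C6, with a double bond between C4 and C6.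

As drawn, C6-C3 forms and C1-O8 breaks. In the same step, O8-C7 rises to a double bond, C4-C1 rises to a double bond, C6-C4 drops to a single bond and C7-C3 turns into a single bond. In the product, C3 bears its hydrogen and the chain C6, C4, C1, whose double bond now lies between C4 and C1.

What are the two key distances on either side of the step? The reactant has C1-O8 of length 1.44 Å at the reactant end, and the product has C6-C3 of length 1.55 Å in the path's last minimum. How long are these two bonds at the saddle point? The saddle point shows lengths of 2.18 Å for C6-C3 and 2.04 Å for C1-O8 at the saddle.

How far has each bond changed there? Throughout, the bond orders are Wiberg values, by GFN2-xTB. The forming and breaking bonds show a bond order of 0.33 for C6-C3 at the transition state and a bond order of 0.35 for C1-O8. And the bonds around them? Around C7, the saddle point has a bond order of 1.21 for C7-C3 and a bond order of 1.44 for O8-C7. In the chain, it has a bond order of 1.46 for C4-C1 and a bond order of 1.48 for C6-C4.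

Now the energy: the measure is gas-phase electronic energy, from the minimum at the start of the path, where nothing else is named. Both geometries and energies were computed with OrbMol v2, which is a neural network potential. The step has a barrier that comes to 33.1 kcal/mol. For the step as a whole, the calculation finds a reaction energy of -0.8 kcal/mol between the path's two minima. The path was followed from one starting conformer. The potential approximates ωB97M-V with def2-TZVPD. The energy of the saddle point was lowered by three tenths of a kcal/mol, a correction fitted to DFT on related steps.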